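`C[N+:8](=[CH2:1])[N-:7]C(=O)C(F)(F)F.CO[CH:5]=[CH2:3]>>CO[C@@H:5]1[CH2:1][N:8](C)[N:7](C(=O)C(F)(F)F)[CH2:3]1`

`C[N+:8](=[CH2:1])[N-:7]C(=O)C(F)(F)F.C[CH:5]=[CH2:3]>>C[N:8]1[CH2:1][C@H:5](C)[CH2:3][N:7]1C(=O)C(F)(F)F`

Read from left to right, both reactions drawn here are of one class: each is a 1,3-dipolar cycloaddition of an azomethine imine to an alkene.

Note to self: one swap separates these two, the group on C5, which is methoxy in the methoxy member and methyl in the methyl member. The azomethine imine is the same molecule in both. C1 is a methylene end, double-bonded to N8. N8 carries a methyl group and the formal positive charge. N7, bonded to N8, carries the formal negative charge and bears a trifluoroacetyl group. The alkene partner is methyl vinyl ether in the methoxy member and propene in the methyl member; in each, C3 is the bare methylene end of the double bond and C5 is the carbon with the varied group. The bond changes are the same for both members. Two bonds form, C1-C5 and N7-C3. C1-N8 drops to a single bond, and C5-C3 drops to a single bond. The varied group sits directly on C5, an atom that gains a bond. Each product is a saturated five-membered ring of three carbons and two adjacent nitrogens. Round the ring the atoms run C1, N8, N7, C3, C5. Both nitrogens are neutral there, N8 with its methyl group and N7 with its trifluoroacetyl group, and C5 is a stereocentre holding the varied group.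

Each structure is the one optimised at B3LYP-D3(BJ)/def2-SVP, whatever the level of its energy; for either member a barrier is the height above the separated molecules; no lower barrier is named where the two lie within 1.0 kcal/mol; every barrier below is an electronic energy in the gas phase.

The methoxy member's barrier stands at 10.8 kcal/mol and the methyl member's at 6.3 kcal/mol at B3LYP-D3(BJ)/def2-SVP; between the two lies a gap of 4.5 kcal/mol, the methyl member being the lower.

The methoxy member comes to a barrier of 17.5 kcal/mol at ωB97M-V/def2-TZVP, the methyl member to one of 12.5 kcal/mol; the gap is 5.0 kcal/mol, and the lower barrier is the methyl member's.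

With the change of level the methoxy member's barrier moves by +6.7 kcal/mol and the methyl member's by +6.2 kcal/mol; taken as the methyl member's barrier less the methoxy member's, the gap is -4.5 kcal/mol at B3LYP-D3(BJ)/def2-SVP and -5.0 kcal/mol at ωB97M-V/def2-TZVP, a move of 0.5 kcal/mol.

Across 105 counted pairs of 134 reactions in this class, by size, the median move is 5.4 kcal/mol for a barrier and 0.4 kcal/mol for a gap, and eight gaps of ten move by 0.9 kcal/mol or less; where the gap is called at B3LYP-D3(BJ)/def2-SVP, in 79 pairs, the order holds at ωB97M-V/def2-TZVP in 70, turns in 1 and is too close to call in 8; this pair is among those counted.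

As for a further pair of this class, the estimate of the gap at ωB97M-V/def2-TZVP is the gap at B3LYP-D3(BJ)/def2-SVP, to within 0.9 kcal/mol in eight cases of ten; the barriers themselves move at least twice as far: 5.4 kcal/mol in the median against 0.4 kcal/mol; these numbers are on the change of level alone, not on how true either level is.

This pair's gap moves by 0.5 kcal/mol, within the allowance of 0.9 kcal/mol; the order of the two holds, with the methyl member the lower at B3LYP-D3(BJ)/def2-SVP as at ωB97M-V/def2-TZVP.

How often such an estimate holds was counted on some computed cases of the class; for further cases it may hold less often.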